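`C[C:1](=[CH2:5])[O:9][CH2:6]/[CH:3]=[CH:7]/C1CCC1`

C5-C7 forms and O9-C6 breaks: these are the bonds that have to be made and broken in this reaction, written in full as `C[C:1](=[CH2:5])[O:9][CH2:6]/[CH:3]=[CH:7]/C1CCC1>>C[C:1]([CH2:5][C@H:7](C1CCC1)[CH:3]=[CH2:6])=[O:9]`. The reactant, `C[C:1](=[CH2:5])[O:9][CH2:6]/[CH:3]=[CH:7]/C1CCC1`, is an open-chain ether with a different carbon chain on each side of O9. On one side stands C1, which bears a methyl group and is doubly bonded to the methylene end C5. On the other side stands the methylene carbon C6, joined to C3, and C3 is doubly bonded to C7, with the double bond drawn trans. C7 carries one hydrogen and a cyclobutyl group, a saturated ring of four carbons attached through one of its ring atoms. C3 and C6 carry hydrogens and no further group.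

Around the new and the broken bond, four others change order. C1-O9 rises to a double bond, and C6-C3 rises to a double bond. C5-C1 drops to a single bond, and C3-C7 drops to a single bond. At the transition state the reacting atoms form a ring of six atoms, with a boat shape.

The product, `C[C:1]([CH2:5][C@H:7](C1CCC1)[CH:3]=[CH2:6])=[O:9]`, is an open-chain ketone and an isomer of the reactant, with no atom gained or lost. O9 is now the carbonyl oxygen on C1, and the methyl group stays on C1, giving a methyl ketone. C5 is a methylene carbon between C1 and C7. C7 is now a stereocentre, drawn with a defined configuration, and bears a hydrogen, the cyclobutyl group, C5 and C3. C3 and C6 make up a vinyl group, with C6 as its methylene end. The cyclobutyl ring stands unchanged on C7.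

42 reactions that we have computed ourselves make up a card of this reaction's class: each, as drawn, a Claisen-type [3,3]-sigmatropic rearrangement of an allyl vinyl or allyl aryl ether, sulfide or amine, each with a path that joins its two ends; all of them are computed here along the path that passes through a boat-shaped saddle point, start from a 2,6-disubstituted allyl vinyl ether, and vary in the (E) group on the end carbon of the allyl part, with a methyl group on the oxygen-bearing vinyl carbon. A barrier counts from the minimum at the reactant end of the path; all energies are electronic, at ωB97M-V/def2-TZVP//B3LYP-D3(BJ)/def2-SVP in the gas phase. The card's median barrier is 34.9 kcal/mol, and eight of ten of its barriers lie between 33.7 kcal/mol and 35.5 kcal/mol. With each member left out in turn, the median of the others misses its barrier by 0.5 kcal/mol on the mean and comes within two kcal/mol for 98% of them. Made without this reaction, the estimate is 35.0 kcal/mol. Its calculated barrier is 34.3 kcal/mol. Against the card's middle eight tenths this barrier lies inside the span. At 0.7 kcal/mol too high, the estimate's miss is about as large as the card's mean error of 0.5 kcal/mol. At the saddle point, C5-C7 measures 2.38 Å to 2.45 Å in eight of ten of the card's reactions, 2.42 Å by the card's estimate and 2.42 Å in the calculation; O9-C6 measures 1.93 Å to 2.02 Å in eight of ten of the card's reactions, 1.97 Å by the card's estimate and 1.98 Å in the calculation. Judged by how far the bond changes have come, the transition state is central.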